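Here is the step as drawn; keep your eye on the labels: `CC[C@@H:5](CC(C)C)[C:3](=O)[CH:2]=[N+:8]=[N-:1]>>CC[C@@H:5](CC(C)C)[CH:2]=[C:3]=O.[N:8]#[N:1]`. As drawn, from left to right, this step is a Wolff rearrangement. What sits on and next to the reacting atoms? On the left stands one molecule, a diazoketone. C3 is a carbonyl carbon with two carbon neighbours, C2 and C5. C5 carries a hydrogen, an ethyl group and an isobutyl group, and it is a stereocentre as drawn. C2 carries a hydrogen and is double-bonded to N8. N8 bears a formal positive charge and is double-bonded to N1, which bears a formal negative charge. What do you find on the right? Two molecules. One is a ketene, in which C3 is bonded to C2 and its oxygen, and C2 to C5 and a hydrogen. The other is dinitrogen, made of N8 and N1, with no formal charges. Which bonds are new, and which are gone? C5-C2 forms: C5 passes from C3 to C2. C5-C3 breaks. C2-N8 breaks. C3-C2 rises to a double bond, and N8-N1 rises to a triple bond. One set of geometries, optimised at B3LYP-D3(BJ)/def2-SVP, serves both levels; electronic energies in the gas phase are used throughout; each reaction energy is taken between the separate, relaxed molecules of the two sides. This step's reaction energy is -31.1 kcal/mol at M06-2X/def2-TZVP and -32.4 kcal/mol at ωB97M-V/def2-TZVP; that is a shift of -1.3 kcal/mol. For this class (110 counted steps), the median shift is -1.4 kcal/mol, with eight of ten between -1.6 kcal/mol and -1.2 kcal/mol; this step, one of those counted, lies inside that span. On a further step of the class, its reaction energy at M06-2X/def2-TZVP less 1.4 kcal/mol stands for the one at ωB97M-V/def2-TZVP, with a margin of 0.2 kcal/mol (how far that span reaches from its median); it is the shift's spread that the margin measures: how near either level comes to the true value is another matter. This step by the rule: -31.1 kcal/mol less 1.4 kcal/mol comes to -32.5 kcal/mol; the calculation at ωB97M-V/def2-TZVP has -32.4 kcal/mol; the two values lie 0.1 kcal/mol apart, inside the margin.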